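What barrier does the calculation give for `C[C:9]1(C)[C:2](=O)[O:1][C@@H:5]1C1CCC1>>C[C:9](C)=[C:2]=O.C1CC([CH:5]=[O:1])C1`, and how far does that number differ from level to level?

Two bonds have to break, C9-C5 and O1-C2, and both belong to the ring of four atoms C9, C2, O1 and C5. C9-C2 rises to a double bond, and C5-O1 rises to a double bond. In the reactant, C9 carries two methyl groups, C2 carries the carbonyl oxygen, and C5 carries one hydrogen and the cyclobutyl ring. The ring atoms therefore part as two pairs: C9 and C2 end in `CC(C)=C=O`, while C5 and O1 end in `O=CC1CCC1`. As drawn, from left to right, this step is a [2+2] cycloreversion of a beta-lactone to a ketene and a carbonyl compound.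

The saddle point and the minima on both sides were optimised at B3LYP-D3(BJ)/def2-SVP, and each of the other levels is a single point on those structures. Three questions are open. How high is the barrier at each level? What reaction energy does each level give? By how much does each level differ from the level of the geometry?

For the energies, what follows is electronic energy at B3LYP-D3(BJ)/def2-SVP in the gas phase wherever nothing else is named, with each barrier counted from the reactant at its lowest located minimum. The starting value for the comparison is a barrier of 57.0 kcal/mol in electronic energy above the reactant at its lowest located minimum at B3LYP-D3(BJ)/def2-SVP in the gas phase. The first single point gives a barrier of 56.0 kcal/mol in electronic energy above the reactant at its lowest located minimum at B3LYP-D3(BJ)/6-31G(d)//B3LYP-D3(BJ)/def2-SVP in the gas phase. The second brings a barrier of 54.3 kcal/mol in electronic energy above the reactant at its lowest located minimum at B3LYP-D3(BJ)/def2-TZVP//B3LYP-D3(BJ)/def2-SVP in the gas phase. The third comes to a barrier of 60.6 kcal/mol in electronic energy above the reactant at its lowest located minimum at PBE0-D3(BJ)/def2-TZVP//B3LYP-D3(BJ)/def2-SVP in the gas phase.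

Now the reaction energies, with the levels in the same order. The calculation arrives at a reaction energy in electronic energy between the separate, relaxed molecules of the two sides at B3LYP-D3(BJ)/def2-SVP in the gas phase that comes to 35.4 kcal/mol. Next stands a reaction energy in electronic energy between the separate, relaxed molecules of the two sides at B3LYP-D3(BJ)/6-31G(d)//B3LYP-D3(BJ)/def2-SVP in the gas phase that comes to 35.5 kcal/mol. Then comes a reaction energy in electronic energy between the separate, relaxed molecules of the two sides at B3LYP-D3(BJ)/def2-TZVP//B3LYP-D3(BJ)/def2-SVP in the gas phase that comes to 29.2 kcal/mol. The series closes with a reaction energy in electronic energy between the separate, relaxed molecules of the two sides at PBE0-D3(BJ)/def2-TZVP//B3LYP-D3(BJ)/def2-SVP in the gas phase that comes to 38.7 kcal/mol.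

That leaves the differences in the barrier, each taken against the level of the geometry and again in the same order. Going from B3LYP-D3(BJ)/def2-SVP to B3LYP-D3(BJ)/6-31G(d)//B3LYP-D3(BJ)/def2-SVP, in electronic energy in the gas phase, moves the barrier, counted from the reactant at its lowest located minimum, by 0.9 kcal/mol, which counts as about the same. Turning to the second single point, going from B3LYP-D3(BJ)/def2-SVP to B3LYP-D3(BJ)/def2-TZVP//B3LYP-D3(BJ)/def2-SVP, in electronic energy in the gas phase, lowers the barrier, counted from the reactant at its lowest located minimum, by 2.7 kcal/mol. Finally, going from B3LYP-D3(BJ)/def2-SVP to PBE0-D3(BJ)/def2-TZVP//B3LYP-D3(BJ)/def2-SVP, in electronic energy in the gas phase, raises the barrier, counted from the reactant at its lowest located minimum, by 3.7 kcal/mol.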